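`c1ccc([N-:5][N+:7]#[CH:9])cc1.CO[C:1]#[CH:8]`

Left side first. A phenyl group sits on N5 of `[CH:9]#[N+:7][N-:5]c1ccccc1`, N5 is bonded to N7, and N7 is joined by a triple bond to C9, which carries one hydrogen. N5 bears the formal negative charge and N7 the formal positive one. In `[CH:8]#[C:1]OC` a methoxy group sits on C1, C1 is joined by a triple bond to C8, and C8 carries one hydrogen. So the four atom ends to keep in mind are N5 with its phenyl group, C9 with its hydrogen, C1 with its methoxy group, and C8 with its hydrogen.

The whole step as drawn: `c1ccc([N-:5][N+:7]#[CH:9])cc1.CO[C:1]#[CH:8]>>CO[c:1]1[n:5](-c2ccccc2)[n:7][cH:9][cH:8]1`. As drawn, from left to right, this step is a 1,3-dipolar cycloaddition of a nitrile imine to an alkyne. Two bonds form, C9-C8 and N5-C1. The product `CO[c:1]1[cH:8][cH:9][n:7][n:5]1-c1ccccc1` has a five-membered ring made of C1, N5, N7, C9 and C8, with the methoxy group on C1 and the phenyl group on the neighbouring N5. At the saddle point the reacting atoms form a ring of five atoms.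

Note on where the structures come from: the saddle point and the minima on both sides were optimised at B3LYP-D3(BJ)/def2-SVP in gas phase, and every other level below is a single point on those structures. Open questions for later me: how high is the barrier at the level that found this saddle point? What does each of the other levels do to that number? And what reaction energy does each level give?

Bookkeeping before any numbers: unless something else is named, an energy here is an electronic energy at B3LYP-D3(BJ)/def2-SVP in the gas phase and a barrier is counted from the separated molecules.

Shifts come ahead of the barriers. Take the level that differs from the geometry's own in its basis set alone. From B3LYP-D3(BJ)/def2-SVP to B3LYP-D3(BJ)/6-31G(d)//B3LYP-D3(BJ)/def2-SVP the barrier, counted from the separated molecules, falls by 1.3 kcal/mol; both barriers are in electronic energy in the gas phase. Two levels remain, and they share a basis set and differ in functional. From B3LYP-D3(BJ)/def2-SVP to M06-2X/6-311+G(d,p)//B3LYP-D3(BJ)/def2-SVP the barrier, counted from the separated molecules, rises by 3.3 kcal/mol; both barriers are in electronic energy in the gas phase. From B3LYP-D3(BJ)/def2-SVP to ωB97X-D/6-311+G(d,p)//B3LYP-D3(BJ)/def2-SVP the barrier, counted from the separated molecules, rises by 3.8 kcal/mol; both barriers are in electronic energy in the gas phase.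

Now the barriers themselves, in that order, beginning at home. Here the step has a 5.2 kcal/mol barrier at B3LYP-D3(BJ)/def2-SVP in the gas phase, in electronic energy, above the separated molecules. With the other basis set, the step has a 3.9 kcal/mol barrier at B3LYP-D3(BJ)/6-31G(d)//B3LYP-D3(BJ)/def2-SVP in the gas phase, in electronic energy, above the separated molecules. Moving on to the pair that share a basis set, the calculation gives an 8.5 kcal/mol barrier at M06-2X/6-311+G(d,p)//B3LYP-D3(BJ)/def2-SVP in the gas phase, in electronic energy, above the separated molecules. The remaining level gives the step a 9.0 kcal/mol barrier at ωB97X-D/6-311+G(d,p)//B3LYP-D3(BJ)/def2-SVP in the gas phase, in electronic energy, above the separated molecules.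

Now the far end of the path, with `COc1ccnn1-c1ccccc1` on the right, again level by level. The home entry is a -114.9 kcal/mol reaction energy at B3LYP-D3(BJ)/def2-SVP in the gas phase, in electronic energy, between the separate, relaxed molecules of the two sides. Beside it goes a -116.6 kcal/mol reaction energy at B3LYP-D3(BJ)/6-31G(d)//B3LYP-D3(BJ)/def2-SVP in the gas phase, in electronic energy, between the separate, relaxed molecules of the two sides. Then comes a -115.1 kcal/mol reaction energy at M06-2X/6-311+G(d,p)//B3LYP-D3(BJ)/def2-SVP in the gas phase, in electronic energy, between the separate, relaxed molecules of the two sides. The list closes with a -117.3 kcal/mol reaction energy at ωB97X-D/6-311+G(d,p)//B3LYP-D3(BJ)/def2-SVP in the gas phase, in electronic energy, between the separate, relaxed molecules of the two sides.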